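`N#CC[C@H:3]1[CH2:9][O:6][C:5]1=O`

What can be read off the drawing before anything is computed? C5 carries a carbonyl oxygen and is bonded to O6, so an ester group sits on these two atoms. C3 is bonded to C5 and carries a cyanomethyl group and one hydrogen. C9 is a plain methylene end, bonded to C3 and O6. The reactant `N#CC[C@H:3]1[CH2:9][O:6][C:5]1=O` holds a four-membered ring. The products are `C=CCC#N` and carbon dioxide, `O=C=O`.

Which bonds have to change? C3-C5 breaks and C9-O6 breaks. C3-C9 rises to a double bond, and O6-C5 rises to a double bond.

What would one expect from the structures alone? The forecaster reasoned that a single transition state should suffice, since no bond forms between atoms that were not already bonded. A path in one stage would be the result. C9-O6 should be the weaker and more polar of the two bonds that must break, and the forecaster concluded that it would change first. The forecaster reasoned that the height of the barrier would come from two bonds breaking with scant compensating bonding at that point. The cyanomethyl group on C3 should be too remote from C9 to offer much stabilisation, and from all this the forecaster guessed a value for the barrier. The forecaster assumed that the overall change would be close to thermoneutral, so that the transition state should be central.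

A sceptic wants the terms fixed before accepting any figure. Here barriers are counted from the minimum at the reactant end of the path; unless something else is named they are given in electronic energy, in the gas phase, at B3LYP-D3(BJ)/def2-SVP, and bond orders are Wiberg bond orders in the IAO basis and charges are IAO charges.

What does the molecule look like near the top of the path? The two breaking bonds are the place to look: at 52% of the stretch of the path in which the bonds change the electronic energy at B3LYP-D3(BJ)/def2-SVP in the gas phase is 40.2 kcal/mol above the minimum at the reactant end of the path, with C3-C5 at 1.82 Å (bond order 0.52), C9-O6 at 2.06 Å (0.30). And where exactly is the top? The transition state lies at 54% of the stretch of the path in which the bonds change. Concerning the place of the saddle point, the blind forecast that the transition state would be central holds: judged by how far the bond changes have come, the transition state is central.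

How high is that saddle point? The calculation gives a 40.3 kcal/mol barrier in electronic energy above the minimum at the reactant end of the path at B3LYP-D3(BJ)/def2-SVP in the gas phase, and beside it stands a 44.2 kcal/mol barrier in electronic energy above the minimum at the reactant end of the path at ωB97M-V/def2-TZVP//B3LYP-D3(BJ)/def2-SVP in the gas phase. The blind forecast of 41.0 kcal/mol for the barrier in electronic energy above the minimum at the reactant end of the path at B3LYP-D3(BJ)/def2-SVP in the gas phase was 0.7 kcal/mol too high, which counts as a hit.

Do the two breaking bonds keep pace, or does one run ahead? Each has its own midpoint on the path: C9-O6 is half changed at 43% of the stretch of the path in which the bonds change, and C3-C5 is half changed at 55% of that stretch. The saddle point itself offers a further comparison: at the transition state, C9-O6 is further along than C3-C5. For the sequence of the two bonds, the blind forecast that C9-O6 would change before C3-C5 along the path has the numbers leaning in its favour: they put C9-O6 ahead, though not by enough on every measure for a firm call.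

What is left of these bonds close to the product end? The computed path ends its stretch of change like this: at 97% of the stretch of the path in which the bonds change the electronic energy at B3LYP-D3(BJ)/def2-SVP in the gas phase is 14.6 kcal/mol above the minimum at the reactant end of the path, with C3-C5 at 2.23 Å (bond order 0.08), C9-O6 at 2.30 Å (0.02). The blind forecast that the path would run in one stage holds: along the path the bonds change in one stage.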